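A: Begin with what the forecaster could see. It had the two drawn structures, `O=[CH:3][c:2]1ncc[o:1]1` and `O=[c:3]1[o:1]ccn[cH:2]1`, the list of bonds that change, the method and the medium. It had no number from any calculation.

B: And what do the structures say by themselves?

A: The reactant is a five-membered ring with an aldehyde group on C2. The product is a six-membered ring in which C3 stands between C2 and O1. C2-O1 breaks and C3-O1 forms. C3-H3 breaks and C2-H3 forms. Oxygen and hydrogen change places across the link between C2 and C3.

B: How did the forecaster get from there to a barrier?

A: The forecaster reasoned that both groups would migrate at once in opposite directions. It reasoned that opening the ring and cutting a carbon-hydrogen bond in the same event should be costly. A hydrogen bridging two carbons was thought to be an expensive arrangement. The forecaster judged that help from the ring nitrogen and from the exocyclic oxygen could not remove that cost.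

B: What about the place of the saddle point?

A: The forecaster thought that reactant and product should lie close in stability, so the transition state was expected in the middle of the path. The hydrogen was expected to be shared between C2 and C3, and it should sit a little closer to the carbon it leaves.

B: Then the geometry. Where is H3 at the saddle point?

A: On the side it leaves, the optimised structure has a C3-H3 distance of 1.32 Å at the transition state, against a C3-H3 distance of 1.12 Å at the reactant end of the path. The blind forecast of 1.30 Å for C3-H3 at the transition state is 0.02 Å shorter than the calculated value and counts as a hit.

B: And toward C2?

A: There the calculation finds a C2-H3 distance of 1.44 Å. For this contact, the forecast of 1.35 Å for C2-H3 is 0.09 Å shorter than the calculated value and counts as a hit.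

B: What are the two bonds to oxygen doing at that point?

A: The same structure shows a C2-O1 distance of 2.56 Å and a C3-O1 distance of 3.16 Å.

B: How far has each bond changed? Say how that is counted.

A: A word on terms: by bond order is meant the Wiberg bond order in the IAO basis, by charge the IAO charge, at B3LYP-D3(BJ)/def2-SVP. By that count C2-O1 has made 96% of its change in bond order at the transition state, while C3-O1 has made 1% of its change in bond order. For the hydrogen, C3-H3 has made 51% of its change in bond order and C2-H3 has made 39% of its change in bond order. Over the whole set, the four forming and breaking bonds have made 47% of their change in bond order on average.

B: So where on the path is the saddle point?

A: The blind forecast that the transition state would be central holds: this is a central transition state.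

B: Does the path hold a minimum on the way?

A: The path runs in two stages through a single transition state, with no minimum between them. The guess that both groups would migrate at once does not hold for the timing, as C2-O1 breaks ahead of the hydrogen shift and C3-O1 forms behind it.

B: Now the height. By what convention?

A: For the energies, what follows is electronic energy at M06-2X/def2-TZVP on geometries from B3LYP-D3(BJ)/def2-SVP in the gas phase wherever nothing else is named, with each barrier counted from the minimum at the reactant end of the path. The two ends are separated by a reaction energy of -0.4 kcal/mol in electronic energy between the minima at the two ends of the path at M06-2X/def2-TZVP//B3LYP-D3(BJ)/def2-SVP in the gas phase. The climb comes out as a barrier of 76.8 kcal/mol in electronic energy above the minimum at the reactant end of the path at M06-2X/def2-TZVP//B3LYP-D3(BJ)/def2-SVP in the gas phase. On that height, the blind forecast of 75.0 kcal/mol for the barrier in electronic energy above the minimum at the reactant end of the path at M06-2X/def2-TZVP//B3LYP-D3(BJ)/def2-SVP in the gas phase lies 1.8 kcal/mol under the calculated value and counts as a hit.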